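How close can someone come to the barrier and the transition state of this step from the drawing alone: `c1cc([C:9]2=[CH:3][C:10](=[O:4])[C:5](=[O:1])[O:6]2)co1>>c1cc([C:9]([CH:3]=[C:10]=[O:4])=[O:6])co1.[C-:5]#[O+:1]`?

Start with what the forecaster could see: the two structures and the list of bonds that change. It could not see a single number of the calculation, neither an energy nor a length. So let us first read the drawing the way it could be read then, one atom at a time.

The reactant holds a five-membered ring of one oxygen and four carbons, and a furan ring hangs on one of those carbons. Inside the first ring, O6 is joined to C5 and to C9. C5 sits between O6 and C10 and carries the carbonyl oxygen O1. C10 carries the carbonyl oxygen O4, C3 links C10 to C9, and C9 bears the furan ring. The step drawn here, read from left to right, is a loss of carbon monoxide from a furan-2,3-dione to an alpha-oxoketene.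

Now compare the two sides of the arrow. O6-C5 and C5-C10 are the two bonds that break, and C5 leaves with O1 as a separate molecule. C5-O1 rises to a triple bond. O6-C9 rises to a double bond, C10-C3 rises to a double bond, and C3-C9 drops to a single bond. The furan ring stays on C9 throughout, and no new bond forms between atoms that were apart.

Here is how the forecaster went on from there. The forecaster reasoned that C5-C10 joins two carbonyl carbons and would be the weakest link in the ring. It expected this bond to lengthen first and furthest. The forecaster argued that donation from O6 into the C5 carbonyl should stabilise O6-C5. It reasoned that the oxygen lone pairs should keep some bonding to C5 until later. The forecaster concluded that O6-C5 should be stretched only moderately at the transition state. The forecaster pictured that transition state midway along the path, balanced between a reactant-like O6-C5 and a product-like C5-C10. The forecaster judged that loosening two bonds and opening the ring would set the height of the barrier.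

Turn now to the calculation, and take the height of the climb first. What follows is electronic energy at ωB97M-V/def2-TZVP on geometries from B3LYP-D3(BJ)/def2-SVP in the gas phase wherever nothing else is named, with each barrier counted from the minimum at the reactant end of the path. On the geometries optimised at B3LYP-D3(BJ)/def2-SVP, the saddle point's and those of the minima on both sides, the barrier in electronic energy above the minimum at the reactant end of the path in the gas phase comes to 28.2 kcal/mol at B3LYP-D3(BJ)/def2-SVP, 30.5 kcal/mol at M06-2X/6-31G(d), 29.1 kcal/mol at M06-2X/def2-TZVP, 28.9 kcal/mol at ωB97X-D/6-311+G(d,p) and 27.8 kcal/mol at ωB97M-V/def2-TZVP. The blind forecast of 31.0 kcal/mol for the barrier in electronic energy above the minimum at the reactant end of the path at ωB97M-V/def2-TZVP//B3LYP-D3(BJ)/def2-SVP in the gas phase came out 3.2 kcal/mol too high. The other end of the path belongs to the same picture, and the step comes with a 12.8 kcal/mol reaction energy in electronic energy between the minima at the two ends of the path at ωB97M-V/def2-TZVP//B3LYP-D3(BJ)/def2-SVP in the gas phase.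

Next comes the saddle point itself, which carries a single imaginary frequency of 257i cm-1. Begin with the bond between the two carbonyl carbons. The optimised structures show C5-C10 measuring 1.56 Å at the reactant end of the path, and then C5-C10 measuring 2.09 Å at the transition state. The forecast of 2.05 Å for C5-C10 came out 0.04 Å too short, which counts as a hit. The bond from the ring oxygen to the departing carbon is the second one to ask about. Along the path we meet O6-C5 measuring 1.39 Å at the reactant end of the path, and then O6-C5 measuring 2.07 Å at the transition state. The forecast of 1.72 Å for O6-C5 came out 0.35 Å too short. The vibration at the saddle point adds its own view of these two bonds. Of the stretching of the two breaking bonds in the imaginary mode, C5-C10 makes up 63%.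

Lengths are one measure, and electrons give another. The charges are IAO charges and the bond orders are of Wiberg's kind, in the IAO basis, at B3LYP-D3(BJ)/def2-SVP. The departing carbon shows C5 with a charge of 0.47 e at the reactant end of the path, and then C5 with a charge of 0.27 e at the transition state. The ring oxygen it leaves shows O6 with a charge of -0.32 e at the reactant end of the path, and then O6 with a charge of -0.43 e at the transition state.

Then come the bonds that only change their order. The saddle point has O6-C9 with a bond order of 1.54 and C10-C3 with a bond order of 1.45. Beside them stands C3-C9 with a bond order of 1.19. The departing fragment has C5-O1 with a bond order of 2.39.

Last, the two bonds that break, and the shape of the whole event. The bond order of O6-C5 at the transition state, 0.25, is smaller than that of C5-C10, 0.35. The path has a single stage. As for the sequence, along the path O6-C5 changes before C5-C10. How far have the two come at the saddle point? O6-C5 stands at 75% of its change in bond order at the transition state, and C5-C10 stands at 60% of its change in bond order. The forecaster's guess that C5-C10 would lengthen first and furthest does not hold: O6-C5 leads. On average the two breaking bonds stand at 67% of their change in bond order. The blind forecast that the transition state would be central does not hold: this is a late transition state.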